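`C/[C:2](C1OCCO1)=[S+:4]\[O-:8].FC(F)(F)[C:6]#[CH:9]>>C[C@@:2]1(C2OCCO2)[S:4][O:8][C:6](C(F)(F)F)=[CH:9]1`

`C/[C:2](c1ccccc1)=[S+:4]\[O-:8].FC(F)(F)[C:6]#[CH:9]>>C[C@@:2]1(c2ccccc2)[S:4][O:8][C:6](C(F)(F)F)=[CH:9]1`

The two reactions shown share their class: either one, taken from left to right as drawn, is a 1,3-dipolar cycloaddition of a sulfine (a thiocarbonyl oxide) to an alkyne.

Both the 1,3-dioxolan-2-yl member and the phenyl member use the same alkyne, with a trifluoromethyl group on C6 and a hydrogen on C9, and both carry a methyl group on C2 of the sulfine. The left-hand side of each reaction has two separate molecules: the sulfine, with C2 double-bonded to S4, a positive formal charge on S4 and a negative formal charge on O8, and the alkyne, with a triple bond between C6 and C9. The right-hand side has one molecule, a ring of five atoms running C2, S4, O8, C6, C9 and back to C2. Reading the drawing as a synthetic chemist does, bond by bond, two new bonds are there: C2-C9 and O8-C6. C2-S4 drops to a single bond. C9-C6 is a double bond on the right-hand side. The formal charges on S4 and O8 are gone. The changed group is the 1,3-dioxolan-2-yl group in one member and the phenyl group in the other. On both sides it stands directly on C2, an atom whose bonds change. The 1,3-dioxolan-2-yl group is attached through its ring carbon between the two oxygens, and the phenyl group through a carbon of its six-membered ring. On the right-hand side, C2 is a ring atom bonded to S4 and C9, and it carries this group and the methyl group.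

Reaction energies are ranked with their signs, the more negative being the lower, and not ranked at 1.0 kcal/mol or less apart; what is compared throughout is the electronic reaction energy at B3LYP-D3(BJ)/def2-SVP; one definition serves both members: right-hand side less left-hand side, taken between the separate, relaxed molecules of the two sides; reactants and products keep their gas-phase structures, and the solvent model is applied to these in a single-point calculation.

For the reaction energy in the gas phase the calculation returns -68.2 kcal/mol for the 1,3-dioxolan-2-yl member and -60.5 kcal/mol for the phenyl member: a difference of 7.7 kcal/mol, and the 1,3-dioxolan-2-yl member lies lower.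

In a conductor-like polarizable continuum model of acetonitrile the 1,3-dioxolan-2-yl member shows a reaction energy of -63.8 kcal/mol, the phenyl member one of -56.4 kcal/mol; the difference comes to 7.4 kcal/mol, and the lower value belongs to the 1,3-dioxolan-2-yl member.

The difference, the phenyl member's reaction energy less the 1,3-dioxolan-2-yl member's, is what a formal exchange would cost or give: the phenyl member's reaction forwards together with the 1,3-dioxolan-2-yl member's backwards.

The 1,3-dioxolan-2-yl member's reaction energy shifts by +4.4 kcal/mol between the gas phase and the conductor-like model of acetonitrile; the phenyl member's shifts by +4.1 kcal/mol; the difference between the two changes by 0.3 kcal/mol, from +7.7 kcal/mol to +7.4 kcal/mol.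

In this class, where 566 pairs of 461 reactions are counted, one reaction energy shifts by 4.7 kcal/mol and a pair's difference by 0.5 kcal/mol (median sizes); in eight pairs out of ten the difference changes by 1.0 kcal/mol at most; ranking is possible in the gas phase for 435 pairs: in the conductor-like model of acetonitrile the ranking comes out the same in 411, opposite in 1, too close to call in 23; this pair was itself counted.

For a pair of the class that was not counted, take the difference as it stands in the gas phase and use that value in the conductor-like model of acetonitrile: eight pairs out of ten stay within 1.0 kcal/mol; of the 435 ranked pairs the ranking survives in 411; for a single reaction energy the median shift is 4.7 kcal/mol, two times the difference's 0.5 kcal/mol or more; agreement between the two settings is counted; the accuracy of the continuum model is a separate matter.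

For this pair the rule is off by 0.3 kcal/mol, a miss within the 1.0 kcal/mol that covers eight pairs in ten; in the gas phase as in the conductor-like model of acetonitrile, the lower reaction energy belongs to the 1,3-dioxolan-2-yl member.

How often such an estimate holds was counted on some computed cases of the class; for further cases it may hold less often.

A basis as small as def2-SVP describes oxidised sulfur poorly. The gas-phase reaction energies are better taken from ωB97M-V/def2-TZVP, which on the same geometries gives -56.9 kcal/mol for the 1,3-dioxolan-2-yl member and -51.6 kcal/mol for the phenyl member.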